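Which bonds change in `COC(=O)C[C@H:9](C(C)C)[C:2](=O)[CH:5]=[N+:7]=[N-:6]>>COC(=O)C[C@H:9](C(C)C)[CH:5]=[C:2]=O.[N:7]#[N:6]`, and what is the barrier of this step?

The step drawn here, read from left to right, is a Wolff rearrangement.

C5-N7 and C9-C2 break, and C9-C5 forms. The reactant is a diazo ketone. Its carbonyl carbon C2 bears the oxygen and is bonded to two carbons, C9 and C5. C5 carries one hydrogen and the diazo unit, in which N7 bears the positive formal charge and the terminal N6 the negative one. C9 is a stereocentre: it carries one hydrogen, an isopropyl group and a methylene group that leads to a methyl ester. In the step, N7 and N6 depart as dinitrogen, and N7-N6 becomes a triple bond. C9 passes from C2 to C5. The product is a ketene, in which C2-C5 rises to a double bond, C2 is doubly bonded to the oxygen as well, and C5 carries the hydrogen and C9.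

No structure was relaxed in a solvent model: each such model acts on the gas-phase geometries as they are; as its zero a barrier has the reactant at its lowest located minimum; barriers are told in electronic energy, at B3LYP-D3(BJ)/def2-SVP. This step has a barrier of 42.6 kcal/mol in a conductor-like polarizable continuum model of acetonitrile and one of 43.2 kcal/mol in the SMD (solvation model based on density) continuum model of acetonitrile; the shift with the change of model is +0.6 kcal/mol. With 110 steps of this class counted, eight of ten shifts lie from +0.3 kcal/mol to +0.8 kcal/mol, around a median of +0.6 kcal/mol; this step, itself counted, lies within that span. Where a further step of this class comes in, the estimate of the barrier in the SMD model of acetonitrile is the value in the conductor-like model of acetonitrile plus 0.6 kcal/mol, the margin being 0.3 kcal/mol, the farthest that the span runs from its median; the margin takes up the spread of the shift: how near a continuum model comes to a real solvent is another matter. Put to this step, the rule gives 42.6 kcal/mol plus 0.6 kcal/mol, or 43.2 kcal/mol: to the tenth the barrier computed in the SMD model of acetonitrile; with nothing added the gap would be 0.6 kcal/mol. On the same geometries the more reliable ωB97M-V/def2-TZVP puts this step's gas-phase barrier 10.1 kcal/mol lower than B3LYP-D3(BJ)/def2-SVP does.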